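Let us begin with what is on the board. The diene `C/[CH:3]=[CH:2]/[CH:7]=[CH2:5]` carries a methyl group on C3, and its other end, C5, is a bare methylene. The aldehyde `COC(=O)OC[CH:1]=[O:4]` offers its carbonyl, C1 and O4, and C1 bears the carbonate chain. The whole step we draw as `C/[CH:3]=[CH:2]/[CH:7]=[CH2:5].COC(=O)OC[CH:1]=[O:4]>>COC(=O)OC[C@H:1]1[C@H:3](C)[CH:2]=[CH:7][CH2:5][O:4]1`. In this drawing C3-C1 forms and C5-O4 forms. C2-C7 rises to a double bond, and C1-O4, C2-C3 and C5-C7 drop to single bonds. The product `COC(=O)OC[C@@H]1OCC=C[C@H]1C` is a ring of six atoms, one of them oxygen.

Now we make our one change. We replace the methyl group by a methylthio group and get the diene `[CH2:5]=[CH:7]/[CH:2]=[CH:3]/SC`, with the aldehyde untouched. The new group stands directly on C3, an atom that receives one of the new bonds.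

What would we look for from the structures alone? The forecaster judged methyl to be a weak donor. It expected methylthio to be a much better one. It reasoned that the sulfur lone pair would conjugate with the diene and raise its filled frontier orbital towards the empty orbital of the carbonyl. It also thought that a polarizable sulfur would help soak up the charge reorganization. Attractive dispersion contact with the aldehyde and its chain was thought to favor the sulfur member further. The forecaster concluded that the methylthio diene would have the lower barrier, and it guessed a moderate margin between the two.

We need our convention here: unless something else is named, barriers are counted from the separated molecules and given in electronic energy, in the gas phase, at ωB97M-V/def2-TZVP//B3LYP-D3(BJ)/def2-SVP. On which member comes out below the other, the blind forecast that the methylthio member would have the lower barrier holds: the barrier in electronic energy above the separated molecules at ωB97M-V/def2-TZVP//B3LYP-D3(BJ)/def2-SVP in the gas phase for the methyl member, 25.9 kcal/mol, is higher than that for the methylthio member, 24.8 kcal/mol. The blind forecast of 2.0 kcal/mol for the gap by which the methylthio member would lie below the other, both barriers taken in electronic energy above the separated molecules at ωB97M-V/def2-TZVP//B3LYP-D3(BJ)/def2-SVP in the gas phase, came out 0.9 kcal/mol too large, which counts as a hit. Written as a plain difference, the barrier in electronic energy above the separated molecules at ωB97M-V/def2-TZVP//B3LYP-D3(BJ)/def2-SVP in the gas phase of the methyl member lies 1.1 kcal/mol above that of the methylthio member.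

Let us go to the transition states and start at C3, the atom with the change. The methyl member shows C3-C1 at 2.09 Å and C5-O4 at 2.00 Å at the transition state of the methyl member. The methylthio member shows C3-C1 at 2.11 Å and C5-O4 at 1.95 Å at the transition state of the methylthio member. We fix our terms for progress too: by bond order is meant the Wiberg bond order in the IAO basis, at B3LYP-D3(BJ)/def2-SVP. Side by side, the two members are about the same in the C3-C1 distance and the mean share of their change in bond order that the two forming bonds have made, all at the transition state.

What about the far end of the diene, where oxygen meets the methylene? C5-O4 at the transition state of the methyl member, 2.00 Å, is longer than that bond at the transition state of the methylthio member, 1.95 Å.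

How evenly do the two forming bonds move? The synchronicity at the transition state of the methylthio member, 0.97, is larger than that at the transition state of the methyl member, 0.91. And where on the path do these saddle points stand? The transition state is central in both members.

Where does the step end? The reaction energy in electronic energy between the separate, relaxed molecules of the two sides at ωB97M-V/def2-TZVP//B3LYP-D3(BJ)/def2-SVP in the gas phase for the methylthio member, -27.9 kcal/mol, and that for the methyl member, -27.0 kcal/mol, are about the same.

We close with the method used for the geometries: the barrier in electronic energy above the separated molecules at B3LYP-D3(BJ)/def2-SVP in the gas phase for the methylthio member, 17.5 kcal/mol, is lower than that for the methyl member, 19.0 kcal/mol.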